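How high is the barrier for this step? We put the drawing on the board and start there: `[Ni:1]([Br:4])(<-[C:2]1N(C)C(=C(N1C)C)C)[CH2:5][CH2:3]c1cccc(F)c1C(=O)OCc1nc(N)sc1>>[NiH:1]<-1(<-[CH2:5]=[CH:3]1c1cccc(F)c1C(=O)OCc1nc(sc1)N)(<-[C:2]1N(C)C(=C(C)N1C)C)[Br:4]`. The step is a beta-hydride elimination at nickel. Arrows in the drawing mark atoms through which ligands lend electrons to the metal, and arrows from neighbouring carbons stand together for one side-on hold. A neural network potential named OrbMol v2 yielded both geometries and energies. Which spin state do we work in? The complex was taken as a singlet throughout.

Now we walk around the metal. At the start Ni1 bears a tetramethyl imidazolylidene carbene and bromide. Ni1 also holds C5, a methylene of the chain, and C5 is bonded to C3. From C3 the chain runs into a benzene ring, and the ring carbon next to that attachment point carries an ester. The fluorine sits on the ring carbon beside the ester. The ester oxygen leads through a methylene group to an aminothiazole ring. At the end of the step, C5 and C3 sit side-on at Ni1 as an alkene unit, and Ni1 holds the former H3 and Br4 along with the carbene.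

By the drawing, Ni1-H3 forms, and C3-H3 breaks. Though it is not drawn, at the start H3 and C3 are already held by Ni1, an agostic contact. That contact opens our first questions. How far has H3 already left C3 in the first minimum, and how near does it sit to Ni1? In the first minimum C3-H3 is 1.20 Å. The saddle-point length of C3-H3 is left out, as the method fixes it less well. In the first minimum Ni1-H3 is 1.60 Å, at the saddle point 1.43 Å, in the second minimum 1.44 Å. Is C3 itself within reach of the metal? Ni1-C3 is 2.11 Å in the first minimum. What does the carbon chain do as the alkene forms? Ni1-C5 is 1.89 Å in the first minimum and 2.00 Å in the transition structure. C5-C3 passes from 1.48 Å through 1.39 Å in the transition state to 1.36 Å. And how do the other ligands respond? Ni1-C2 comes to 1.90 Å at the saddle point, against 1.97 Å in the first minimum and 1.86 Å in the second minimum. Ni1-Br4 runs from 2.31 Å through 2.38 Å in the transition state to 2.42 Å. The angle C2-Ni1-H3 reads 82° at the saddle, against 86° in the first minimum and 72° in the second minimum. Which groups face each other across the metal? On Ni1, C5 lies opposite C2 at the start and the former H3 opposite Br4 at the end, and no rearranged form was calculated.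

Now we turn to the energies. OrbMol v2 stands in for ωB97M-V/def2-TZVPD. Zero-point energy is missing from the electronic energies, while a hydrogen moves in this step. Gas-phase electronic energy is meant, counted from the first minimum, unless noted; each electronic energy carries a correction from a small network taught on related steps at ωB97M-V/def2-TZVPD. Going forward, we climb a 4.2 kcal/mol barrier in electronic energy and a free energy barrier of 3.1 kcal/mol at 298 K and one atmosphere (low modes treated after Grimme). The path started from a single starting conformer. From the top we also read a barrier of 1.1 kcal/mol in electronic energy for the way back. Counted from the start, the final form is 3.1 kcal/mol higher in electronic energy, and in free energy at 298 K, the end minus the start is 1.9 kcal/mol. Thermal terms stem from the potential without the correction. In one direction, forward or back, the barrier is near the method's error. Only this step of the cycle was computed.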